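For the step `COC(=O)C[C:9]1=[C:5](C)[CH2:8]N(C)[CH2:4]1>>COC(=O)C[c:9]1[c:5](C)[cH:8]n(C)[cH:4]1.[H][H]`, how high is the barrier, and how far does that number differ from one level of theory to the next?

H8-H4 is the one bond that has to be made, and H8-C8 and C4-H4 are the two that have to be broken. H8 is bonded to C8 and H4 to C4, and both of these ring carbons are bonded to the nitrogen, which carries a methyl group. The ring has five members: C9, C5, C8, the nitrogen and C4. C5 bears a methyl group, and C9 bears the methylene that leads to the ester group. The reactant has its ring double bond between C5 and C9. In the product as drawn, C5-C9 drops to a single bond, while C8-C5 and C9-C4 each rise to a double bond. The two hydrogens end up as the molecule `[H][H]`, and the ring remains in `COC(=O)Cc1cn(C)cc1C`.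

As drawn, from left to right, this step is a loss of dihydrogen from a five-membered ring (a 1,4-elimination across the ring).

The saddle point and the minima on both sides of it were optimised at B3LYP-D3(BJ)/def2-SVP, and every other level is a single point on those structures. How high does the saddle point stand above the reactant at the level of the optimisation? How much energy separates the two sides of the step? And what do the other levels give for these two quantities?

The setting, unless another is named: electronic energy, B3LYP-D3(BJ)/def2-SVP, the gas phase; a barrier is measured from the reactant at its lowest located minimum.

For the step itself, the calculation finds a barrier of 46.1 kcal/mol at B3LYP-D3(BJ)/def2-SVP in the gas phase, in electronic energy, above the reactant at its lowest located minimum. Between its two sides lies a reaction energy of 6.3 kcal/mol at B3LYP-D3(BJ)/def2-SVP in the gas phase, in electronic energy, between the separate, relaxed molecules of the two sides.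

Three single-point levels remain. One stands on a basis set of its own and the other two share theirs, so the lone one comes first.

The step now carries a barrier of 50.7 kcal/mol at M06-2X/6-31G(d)//B3LYP-D3(BJ)/def2-SVP in the gas phase, in electronic energy, above the reactant at its lowest located minimum. Its two sides are separated by a reaction energy of 9.2 kcal/mol at M06-2X/6-31G(d)//B3LYP-D3(BJ)/def2-SVP in the gas phase, in electronic energy, between the separate, relaxed molecules of the two sides. From B3LYP-D3(BJ)/def2-SVP to M06-2X/6-31G(d)//B3LYP-D3(BJ)/def2-SVP the barrier, counted from the reactant at its lowest located minimum, rises by 4.6 kcal/mol; both barriers are in electronic energy in the gas phase.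

Now the pair with the shared basis set, one level after the other. The first of the pair assigns the step a barrier of 45.6 kcal/mol at PBE0-D3(BJ)/def2-TZVP//B3LYP-D3(BJ)/def2-SVP in the gas phase, in electronic energy, above the reactant at its lowest located minimum. For the two sides it yields a reaction energy of 8.8 kcal/mol at PBE0-D3(BJ)/def2-TZVP//B3LYP-D3(BJ)/def2-SVP in the gas phase, in electronic energy, between the separate, relaxed molecules of the two sides. From B3LYP-D3(BJ)/def2-SVP to PBE0-D3(BJ)/def2-TZVP//B3LYP-D3(BJ)/def2-SVP the barrier, counted from the reactant at its lowest located minimum, moves by 0.5 kcal/mol, which counts as about the same; both barriers are in electronic energy in the gas phase.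

The remaining level assigns the step a barrier of 48.5 kcal/mol at ωB97M-V/def2-TZVP//B3LYP-D3(BJ)/def2-SVP in the gas phase, in electronic energy, above the reactant at its lowest located minimum. Its two sides stand at a reaction energy of 8.2 kcal/mol at ωB97M-V/def2-TZVP//B3LYP-D3(BJ)/def2-SVP in the gas phase, in electronic energy, between the separate, relaxed molecules of the two sides. From B3LYP-D3(BJ)/def2-SVP to ωB97M-V/def2-TZVP//B3LYP-D3(BJ)/def2-SVP the barrier, counted from the reactant at its lowest located minimum, rises by 2.4 kcal/mol; both barriers are in electronic energy in the gas phase.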